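In `N#CC[C:9](CC#N)=[S+:8][O-:7].FC(F)(F)OC[C:2]#[CH:5]>>N#CC[C:9]1(CC#N)[S:8][O:7][CH:5]=[C:2]1COC(F)(F)F`, C9 carries two identical cyanomethyl groups and is drawn with a double bond to S8. Each cyano group stands one methylene away from C9. S8 bears a formal positive charge and O7, its neighbour, a formal negative charge. On the other molecule, C5 is the terminal alkyne carbon and bears a hydrogen. C2, the internal alkyne carbon, bears a methylene group, and that methylene leads through an oxygen to a trifluoromethyl group.

As drawn, from left to right, this step is a 1,3-dipolar cycloaddition of a sulfine (a thiocarbonyl oxide) to an alkyne.

Two bonds form: C9-C2 and O7-C5. The three atoms C9, S8 and O7 thus join the two alkyne carbons, and the ring drawn in the product has five atoms. C9-S8 drops to a single bond, and C2-C5 is drawn triple on the left and double on the right. The side chain with the trifluoromethyl group stands on the ring carbon bonded to C9, and the hydrogen on the ring carbon bonded to O7. In the product, C9 holds both cyanomethyl groups, S8 and C2, and the drawing carries no formal charge.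

The drawing leaves open where along the path the highest point falls and how high it stands. What follows is electronic energy at B3LYP-D3(BJ)/def2-SVP in the gas phase, with each barrier counted from the complex of the two partners, wherever nothing else is named. Bond orders are Wiberg bond orders in the IAO basis.

The atoms to watch are C9 and C2 on one side and O7 and C5 on the other: the point at 26% of the stretch of the path in which the bonds change has an electronic energy at B3LYP-D3(BJ)/def2-SVP in the gas phase of 20.2 kcal/mol above the complex of the two partners, with 2.42 Å for C9-C2 (bond order 0.19), 2.22 Å for O7-C5 (0.21).

Where does the transition state lie? The transition state is reached at 36% of the stretch of the path in which the bonds change. How high does the energy stand there? The calculation finds a barrier that comes to 21.5 kcal/mol in electronic energy above the complex of the two partners at B3LYP-D3(BJ)/def2-SVP in the gas phase. Next to that figure stands a barrier that comes to 28.9 kcal/mol in electronic energy above the complex of the two partners at ωB97M-V/def2-TZVP//B3LYP-D3(BJ)/def2-SVP in the gas phase. How far have the bond changes come at that point? Judged by how far the bond changes have come at the transition state, 30% on average (under 40% early, over 60% late), the transition state is early; the per cent of the stretch says where it lies on the way, which is another measure. The path has a single stage.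

Then C9-C2 and O7-C5 are the bonds to read once more: the point at 74% of the stretch of the path in which the bonds change has an electronic energy at B3LYP-D3(BJ)/def2-SVP in the gas phase of 11.6 kcal/mol below the complex of the two partners, with 1.87 Å for C9-C2 (bond order 0.82), 1.64 Å for O7-C5 (0.87).

The path goes on beyond the point at 74% of that stretch: the energy there is still 45.2 kcal/mol above the minimum at the product end of the path. For the step as drawn, the calculation gives a reaction energy that comes to -56.8 kcal/mol in electronic energy between the minima at the two ends of the path at B3LYP-D3(BJ)/def2-SVP in the gas phase. A basis as small as def2-SVP describes oxidised sulfur poorly. This step's reaction energy is better taken from ωB97M-V/def2-TZVP, which on the same geometries gives -48.8 kcal/mol.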